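Two bonds have to be made in `CC[CH:5]=[N+:2]=[N-:7].C[C:3]#[C:1]C1OCCO1>>CC[C@H:5]1[N:2]=[N:7][C:3](C)=[C:1]1C1OCCO1`: C5-C1 and N7-C3. C5 is the diazo carbon, carrying the ethyl group and one hydrogen. N7 is the terminal nitrogen, with the formal negative charge, and N2 is the central nitrogen, with the formal positive charge. C1 is the alkyne carbon that bears the ring with two oxygens, and C3 is the alkyne carbon that bears the methyl group. Nothing is drawn as broken outright. Still, C5-N2 drops to a single bond and C1-C3 drops to a double bond. In the product, C5, N2, N7, C3 and C1 make up a ring of five atoms.

The step drawn here, read from left to right, is a 1,3-dipolar cycloaddition of a diazo compound to an alkyne.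

The saddle point of this step and the minima on both sides were optimised at B3LYP-D3(BJ)/def2-SVP. Every other level here is a single point on those structures. Three questions are open. What does going to each other level do to the barrier? How high is the barrier at each level? And what reaction energy lies between the two ends of the path at each level?

What follows is electronic energy at B3LYP-D3(BJ)/def2-SVP in the gas phase, with each barrier counted from the complex of the two partners, wherever nothing else is named. Start with the two levels whose names begin as the name of the geometry's own level does. In electronic energy in the gas phase, the change from B3LYP-D3(BJ)/def2-SVP to B3LYP/6-31G(d)//B3LYP-D3(BJ)/def2-SVP raises the barrier, counted from the complex of the two partners, by 2.0 kcal/mol. Next, in electronic energy in the gas phase, the change from B3LYP-D3(BJ)/def2-SVP to B3LYP-D3(BJ)/def2-TZVP//B3LYP-D3(BJ)/def2-SVP raises the barrier, counted from the complex of the two partners, by 1.2 kcal/mol. Then come the two levels whose names begin differently. For the first of them, in electronic energy in the gas phase, the change from B3LYP-D3(BJ)/def2-SVP to ωB97M-V/def2-TZVP//B3LYP-D3(BJ)/def2-SVP raises the barrier, counted from the complex of the two partners, by 2.0 kcal/mol. For the second, in electronic energy in the gas phase, the change from B3LYP-D3(BJ)/def2-SVP to ωB97X-D/def2-SVP//B3LYP-D3(BJ)/def2-SVP raises the barrier, counted from the complex of the two partners, by 2.6 kcal/mol.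

Now the barriers themselves, beginning from the geometry's own level. Level after level on the same structures (the saddle point and the minima on both sides, from B3LYP-D3(BJ)/def2-SVP), the barrier in electronic energy above the complex of the two partners in the gas phase reads 15.7 kcal/mol at B3LYP-D3(BJ)/def2-SVP, 17.7 kcal/mol at B3LYP/6-31G(d), 16.9 kcal/mol at B3LYP-D3(BJ)/def2-TZVP, 17.7 kcal/mol at ωB97M-V/def2-TZVP and 18.3 kcal/mol at ωB97X-D/def2-SVP.

The last question concerns the two ends of the path, taken in the same order of levels. For the step from the two partners to the ring, the calculation gives a -52.2 kcal/mol reaction energy at B3LYP-D3(BJ)/def2-SVP in the gas phase, in electronic energy, between the minima at the two ends of the path. The next single point brings a -50.6 kcal/mol reaction energy at B3LYP/6-31G(d)//B3LYP-D3(BJ)/def2-SVP in the gas phase, in electronic energy, between the minima at the two ends of the path. After it stands a -47.3 kcal/mol reaction energy at B3LYP-D3(BJ)/def2-TZVP//B3LYP-D3(BJ)/def2-SVP in the gas phase, in electronic energy, between the minima at the two ends of the path. Then comes a -56.0 kcal/mol reaction energy at ωB97M-V/def2-TZVP//B3LYP-D3(BJ)/def2-SVP in the gas phase, in electronic energy, between the minima at the two ends of the path. The list closes with a -59.0 kcal/mol reaction energy at ωB97X-D/def2-SVP//B3LYP-D3(BJ)/def2-SVP in the gas phase, in electronic energy, between the minima at the two ends of the path.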